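`F[C:5]([CH:2]=[CH2:8])=[CH2:7].c1cc(C[CH:3]=[O:4])co1`

The ring in which the bonds change holds six atoms: C7, C5, C2 and C8 from the diene, and C3 and O4 from the carbonyl group of the aldehyde. The reaction as drawn is `F[C:5]([CH:2]=[CH2:8])=[CH2:7].c1cc(C[CH:3]=[O:4])co1>>F[C:5]1=[CH:2][CH2:8][O:4][C@@H:3](Cc2ccoc2)[CH2:7]1`. As drawn, from left to right, this step is a hetero-Diels-Alder reaction of a diene with a heterodienophile. Two bonds form, C7-C3 and C8-O4, and they close a new ring that carries the fluorine on C5 and, through a methylene link, the furan ring on C3. C3-O4 drops to a single bond. C5-C2 rises to a double bond. C7-C5 drops to a single bond. C2-C8 drops to a single bond. The transition state on this path is exo. How high is the barrier at this saddle point? In which kind of energy is that height given, and from which zero is it counted?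

Unless something else is named, barriers are counted from the separated molecules and given in electronic energy, in the gas phase, at ωB97M-V/def2-TZVP//B3LYP-D3(BJ)/def2-SVP. On this convention the calculation arrives at a 23.8 kcal/mol barrier in electronic energy above the separated molecules at ωB97M-V/def2-TZVP//B3LYP-D3(BJ)/def2-SVP in the gas phase. The first step along the kinds of energy brings in the vibrations at their lowest level, and the saddle point then stands at a 25.9 kcal/mol barrier in electronic energy with zero-point energy above the separated molecules at ωB97M-V/def2-TZVP//B3LYP-D3(BJ)/def2-SVP in the gas phase. The next kind gives a 24.9 kcal/mol barrier in enthalpy above the separated molecules at ωB97M-V/def2-TZVP//B3LYP-D3(BJ)/def2-SVP in the gas phase. Free energy comes out as a 39.2 kcal/mol barrier in free energy (harmonic, 1 atm) above the separated molecules at ωB97M-V/def2-TZVP//B3LYP-D3(BJ)/def2-SVP in the gas phase.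

The treatment of low modes after Grimme gives each vibration an entropy between that of a harmonic oscillator and that of a free rotor, closer to the rotor the softer the vibration, while zero-point energy and enthalpy stay harmonic. With this treatment the calculation has a 39.8 kcal/mol barrier in free energy (low modes after Grimme, 1 atm) above the separated molecules at ωB97M-V/def2-TZVP//B3LYP-D3(BJ)/def2-SVP in the gas phase. What does the standard state do to these two free energies? The low-mode treatment then stands at a 37.9 kcal/mol barrier in free energy (low modes after Grimme, 1 M) above the separated molecules at ωB97M-V/def2-TZVP//B3LYP-D3(BJ)/def2-SVP in the gas phase. The harmonic treatment stands at a 37.3 kcal/mol barrier in free energy (harmonic, 1 M) above the separated molecules at ωB97M-V/def2-TZVP//B3LYP-D3(BJ)/def2-SVP in the gas phase.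

From where else can the count begin? The two partners also form a complex, and from this minimum the same saddle point has a 26.8 kcal/mol barrier in electronic energy above the complex of the two partners at ωB97M-V/def2-TZVP//B3LYP-D3(BJ)/def2-SVP in the gas phase. The free-energy count from that minimum comes to a 31.0 kcal/mol barrier in free energy (harmonic, 1 M) above the complex of the two partners at ωB97M-V/def2-TZVP//B3LYP-D3(BJ)/def2-SVP in the gas phase. How far apart do the two zeros lie? Counted from the complex of the two partners the barrier in electronic energy at B3LYP-D3(BJ)/def2-SVP in the gas phase is 4.9 kcal/mol higher than counted from the separated molecules. The depth of the complex is no sharp number here: in a double-zeta basis close partners borrow each other's basis functions, and that lowers both the complex and the transition state by a few kcal/mol against the separated molecules.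

Where does the step lead? The step has a reaction energy of -24.8 kcal/mol in electronic energy between the minima at the two ends of the path at ωB97M-V/def2-TZVP//B3LYP-D3(BJ)/def2-SVP in the gas phase. The geometry level gives a reaction energy of -22.4 kcal/mol in electronic energy between the minima at the two ends of the path at B3LYP-D3(BJ)/def2-SVP in the gas phase.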